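Two bonds are at issue in `C[Se@@:9]([CH2:7][C:8](c1ccccc1)=[CH2:4])=[O:6]>>C[Se:9][O:6][CH2:4][C:8](c1ccccc1)=[CH2:7]`: C4-O6 forms between the terminal alkene carbon and the oxygen, and C7-Se9 breaks between the selenium and its methylene neighbour. The reactant has an open chain with a selenium centre, Se9, that carries a methyl group, a double bond to oxygen O6 and the methylene carbon C7. C7 is joined to C8, which bears a phenyl group and a double bond to the terminal methylene carbon C4. The stereocentre at Se9 is specified in the drawing of the reactant. The oxygen and the far alkene end are linked through the chain of Se9, C7 and C8, and the five atoms C4, C8, C7, Se9 and O6 make up the ring of the transition state. Along that ring the alkene shifts its position: C8-C7 rises to a double bond, and C4-C8 drops to a single bond. Se9-O6 drops to a single bond. In the product O6 bears Se9 and C4, Se9 holds the methyl group and O6, and C7 is the new terminal methylene carbon of the alkene.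

We have computed 33 reactions of this reaction's class ourselves and counted them into a card (the numbers of one class's reactions, counted together); as drawn, each of them is a [2,3]-sigmatropic rearrangement of an allylic sulfoxide or selenoxide (the Mislow-Evans type); they all start from allyl methyl selenoxide, or an allyl methyl selenoxide with a group on the middle carbon or an (E) group on the far end carbon of the allyl part. All energies here are electronic, at ωB97M-V/def2-TZVP//B3LYP-D3(BJ)/def2-SVP in the gas phase, and a barrier is measured from the minimum at the reactant end of the path. The card's barriers have a median of 16.5 kcal/mol; eight of ten lie between 14.9 kcal/mol and 19.0 kcal/mol. The card checks itself: one member is left out and estimated by the median of the rest, and so each in turn; the mean miss is 1.3 kcal/mol, and 82% of the members are met within two kcal/mol. Without this reaction in the count the card's median, its estimate, is 16.5 kcal/mol. 16.9 kcal/mol is the barrier from this reaction's own calculation. Among the card's barriers this one lies inside the span that holds eight of ten. The estimate came out 0.4 kcal/mol too low, a miss smaller than the card's mean error of 1.3 kcal/mol. At the saddle point, in eight of ten of the card's reactions C4-O6 measures between 2.06 Å and 2.15 Å; the card's estimate is 2.12 Å, the calculated length 2.11 Å; in eight of ten of the card's reactions C7-Se9 measures between 2.42 Å and 2.60 Å; the card's estimate is 2.51 Å, the calculated length 2.47 Å.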